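`CO[C-:4]([CH:3]=[CH2:7])[N+:5]#[C:6]C>>CO[C:4]1=[CH:3][CH2:7][C:6](C)=[N:5]1`

`COC(OC)[C-:4]([CH:3]=[CH2:7])[N+:5]#[C:6]C>>COC(OC)[C:4]1=[CH:3][CH2:7][C:6](C)=[N:5]1`

Taken from left to right as drawn, the one reaction is a 1,5-electrocyclisation of a C-vinyl nitrile ylide and so is the other.

The methoxy member and the dimethoxymethyl member share a chain of five atoms, linked as C7, C3, C4, N5, C6, with a methyl group on C6. Each left-hand side is this open chain, with a formal negative charge on C4 and a formal positive charge on N5. Each right-hand side is a five-membered ring of those same atoms, uncharged. The right-hand side has one bond that the left-hand side lacks: C6-C7, which closes the ring. No bond is gone altogether, but three differ as drawn. C3-C7 is double on the left and single on the right; C4-C3 is single on the left and double on the right; the bond between N5 and C6 is triple on the left and double on the right. The one group that is changed stands on C4, on both sides of each reaction. In the methoxy member C4 bears a methoxy group, bonded through its oxygen. In the dimethoxymethyl member C4 bears a dimethoxymethyl group, bonded through its central carbon, which holds two methoxy groups. The group thus sits on an atom whose bonds change, and C4 stands two bonds from each of C6 and C7.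

Reaction energies are ranked with their signs, the more negative being the lower, and not ranked at 1.0 kcal/mol or less apart; the reaction energies compared come from the single level B3LYP-D3(BJ)/def2-SVP, for the gas phase; the same structures, optimised at B3LYP-D3(BJ)/def2-SVP, are used for both kinds of energy, and the harmonic frequencies come from that level; one definition serves both members: right-hand side less left-hand side, taken between the reactant and the product, each at its lowest located minimum; in the free energies the temperature is 298.15 K and each molecule is an ideal gas at 1 atm. The methoxy member has a reaction energy of -45.8 kcal/mol in electronic energy, the dimethoxymethyl member one of -42.1 kcal/mol; the difference comes to 3.7 kcal/mol, and the lower value belongs to the methoxy member. In free energy the methoxy member shows a reaction energy of -41.8 kcal/mol, the dimethoxymethyl member one of -38.1 kcal/mol; the methoxy member's reaction energy is the lower of the two, by 3.7 kcal/mol. Run the dimethoxymethyl member's reaction forwards and the methoxy member's backwards, on paper: the energy of that exchange is the dimethoxymethyl member's reaction energy less the methoxy member's. The shifts from electronic energy to free energy are +4.0 kcal/mol (the methoxy member) and +4.0 kcal/mol (the dimethoxymethyl member): the difference stays at +3.7 kcal/mol, the same to the tenth. From 98 reactions of this class 112 pairs were formed and counted: one reaction energy shifts by 3.9 kcal/mol and a pair's difference by 0.6 kcal/mol (median sizes); in eight pairs out of ten the difference changes by 1.1 kcal/mol at most; a lower member can be named in electronic energy in 81 pairs: in free energy the same member is lower in 78, the other in none, and the call is too close in 3; this pair is part of that count. Given a further pair from this class, the difference in free energy can be put equal to the one in electronic energy, a rule that is off by 1.1 kcal/mol or less eight times out of ten; in 78 of the 81 ranked pairs the lower member stays the same; single reaction energies are shifted at least twice as much, 3.9 kcal/mol against 0.6 kcal/mol in the median; the accuracy of the harmonic treatment is not what these counts test. The rule holds exactly here: the difference is the same to the tenth at both settings; the methoxy member stays the lower member, in electronic energy and in free energy.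

How often such an estimate holds was counted on some computed cases of the class; for further cases it may hold less often.

With the geometries unchanged, a better level, ωB97M-V/def2-TZVP, gives electronic reaction energies of -54.4 kcal/mol for the methoxy member and -52.0 kcal/mol for the dimethoxymethyl member.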